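Let us look at the groups around the reacting atoms in `CCOC(=O)C[S:3]C.C/C=C/[CH2:1][Cl:2]>>C/C=C/[CH2:1][S@@+:3](C)CC(=O)OCC.[Cl-:2]`. S3 carries a methyl group on one side, and on the other a methylene that leads to the ethyl ester group. C1 is a primary methylene bearing Cl2, and its other neighbour is a double bond, drawn trans, with a methyl group at the far end. On the right S3 has three carbon neighbours and a formal positive charge, while Cl2 stands alone with a formal negative charge. So S3-C1 forms and C1-Cl2 breaks in the same step, and two neutral molecules become two ions.

As drawn, from left to right, this step is a bimolecular alkylation of a sulfide by an alkyl halide to a sulfonium salt.

From these structures one would expect S3 to reach C1 from the side opposite Cl2, with both bonds changing in a single motion. The forecaster reasoned that the double bond next to C1 should ease the barrier by stabilising a partly positive carbon. The forecaster argued that a primary carbon should offer small resistance to attack from behind. The forecaster thought that a neutral sulfur should attack less eagerly than a charged one would. The ester group next to S3 was thought to pull density from sulfur and to raise the barrier a little. The barrier would then be the balance of these pulls. The forecaster reasoned that turning two neutral molecules into ions should cost energy even with the medium's help. It reasoned that the new sulfur-carbon bond should be no stronger than the carbon-chlorine bond it replaces. The forecaster concluded that the double bond should help the cation only somewhat and that the step should end uphill.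

How high is the climb, then? Before we write any energy on the board, we agree that unless something else is named, an energy here is an electronic energy at ωB97M-V/def2-TZVP on geometries from B3LYP-D3(BJ)/ma-def2-SVP (with p functions on hydrogen) in a conductor-like polarizable continuum model of acetonitrile, and a barrier is counted from the separated molecules; the geometries were optimised in that medium too.

For this saddle point the calculation finds a barrier in electronic energy above the separated molecules at ωB97M-V/def2-TZVP//B3LYP-D3(BJ)/ma-def2-SVP (with p functions on hydrogen) in a conductor-like polarizable continuum model of acetonitrile that comes to 18.1 kcal/mol.

The blind forecast of 23.0 kcal/mol for the barrier in electronic energy above the separated molecules at ωB97M-V/def2-TZVP//B3LYP-D3(BJ)/ma-def2-SVP (with p functions on hydrogen) in a conductor-like polarizable continuum model of acetonitrile was 4.9 kcal/mol too high.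

Now we keep the saddle point fixed and walk through the kinds of energy, one at a time. With zero-point energy included, we write a barrier in electronic energy with zero-point energy above the separated molecules at ωB97M-V/def2-TZVP//B3LYP-D3(BJ)/ma-def2-SVP (with p functions on hydrogen) in a conductor-like polarizable continuum model of acetonitrile that comes to 18.1 kcal/mol. For enthalpy the board carries a barrier in enthalpy above the separated molecules at ωB97M-V/def2-TZVP//B3LYP-D3(BJ)/ma-def2-SVP (with p functions on hydrogen) in a conductor-like polarizable continuum model of acetonitrile that comes to 18.5 kcal/mol. The free energy brings a barrier in free energy (harmonic, 1 atm) above the separated molecules at ωB97M-V/def2-TZVP//B3LYP-D3(BJ)/ma-def2-SVP (with p functions on hydrogen) in a conductor-like polarizable continuum model of acetonitrile that comes to 29.1 kcal/mol.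

The treatment of low modes after Grimme places the entropy of each vibration between that of a harmonic oscillator and that of a free rotor, closer to the rotor the softer the vibration, while zero-point energy and enthalpy stay harmonic. With that treatment we write a barrier in free energy (low modes after Grimme, 1 atm) above the separated molecules at ωB97M-V/def2-TZVP//B3LYP-D3(BJ)/ma-def2-SVP (with p functions on hydrogen) in a conductor-like polarizable continuum model of acetonitrile that comes to 30.8 kcal/mol.

Then there is the standard state. The harmonic route now has a barrier in free energy (harmonic, 1 M) above the separated molecules at ωB97M-V/def2-TZVP//B3LYP-D3(BJ)/ma-def2-SVP (with p functions on hydrogen) in a conductor-like polarizable continuum model of acetonitrile that comes to 27.3 kcal/mol. The Grimme route has a barrier in free energy (low modes after Grimme, 1 M) above the separated molecules at ωB97M-V/def2-TZVP//B3LYP-D3(BJ)/ma-def2-SVP (with p functions on hydrogen) in a conductor-like polarizable continuum model of acetonitrile that comes to 28.9 kcal/mol.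

Where do we start counting? The two partners also form a complex, and that minimum at the reactant end of the path is a starting point of its own. From there the calculation has a barrier in electronic energy above the complex of the two partners at ωB97M-V/def2-TZVP//B3LYP-D3(BJ)/ma-def2-SVP (with p functions on hydrogen) in a conductor-like polarizable continuum model of acetonitrile that comes to 22.6 kcal/mol. For the free energy from that complex we write a barrier in free energy (harmonic, 1 atm) above the complex of the two partners at ωB97M-V/def2-TZVP//B3LYP-D3(BJ)/ma-def2-SVP (with p functions on hydrogen) in a conductor-like polarizable continuum model of acetonitrile that comes to 22.2 kcal/mol.

Where does the step lead? The path has a reaction energy of 0.2 kcal/mol in electronic energy between the minima at the two ends of the path at ωB97M-V/def2-TZVP//B3LYP-D3(BJ)/ma-def2-SVP (with p functions on hydrogen) in a conductor-like polarizable continuum model of acetonitrile. The same two minima have a reaction energy of -2.6 kcal/mol in electronic energy between the minima at the two ends of the path at B3LYP-D3(BJ)/ma-def2-SVP (with p functions on hydrogen) in a conductor-like polarizable continuum model of acetonitrile. The two sides show a reaction energy of 1.9 kcal/mol in electronic energy between the separate, relaxed molecules of the two sides at ωB97M-V/def2-TZVP//B3LYP-D3(BJ)/ma-def2-SVP (with p functions on hydrogen) in a conductor-like polarizable continuum model of acetonitrile.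

The blind forecast of 6.0 kcal/mol for the reaction energy in electronic energy between the separate, relaxed molecules of the two sides at ωB97M-V/def2-TZVP//B3LYP-D3(BJ)/ma-def2-SVP (with p functions on hydrogen) in a conductor-like polarizable continuum model of acetonitrile was 4.1 kcal/mol too high.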